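I start with the drawing. The reaction: `CC(=O)[N-:9][N+:7](C)=[CH2:5].C[C:8](C=O)=[CH2:3]>>CC(=O)[N:9]1[N:7](C)[CH2:5][C@@:8](C)(C=O)[CH2:3]1`. I read the left side group by group. N9 carries the negative formal charge and an acetyl group. N7, its neighbour, carries the positive formal charge and a methyl group, and it is double-bonded to C5, a methylene end. In the other molecule, C8 carries a methyl group and a formyl group. Its double bond runs to C3, a second methylene end.

Now the right side. C5 is joined to C8, and N9 is joined to C3. Two bonds form, so a ring of five atoms closes: N9, N7, C5, C8, C3. C5-N7 drops to a single bond. C8-C3 drops to a single bond. Both formal charges are gone, and C8 now holds four different groups. That settles what the step has to do.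

As drawn, from left to right, this step is a 1,3-dipolar cycloaddition of an azomethine imine to an alkene.

Next I fix my ground. The saddle point and the minima on both sides were optimised at B3LYP-D3(BJ)/def2-SVP. Every other level is a single point on those structures. The saddle point is exo, with the formyl group s-trans to the reacting C8-C3 double bond. Three things are open for me. How high is the barrier at each level? What reaction energy does each level give? How far does each barrier stand from the one on the geometry's own level?

The level is B3LYP-D3(BJ)/def2-SVP in the gas phase, the energies are given in electronic energy and a barrier is counted from the separated molecules, unless something else is named. For the step itself the calculation finds a barrier of 4.2 kcal/mol at B3LYP-D3(BJ)/def2-SVP in the gas phase, in electronic energy, above the separated molecules. I take the structures as they are and turn to the next name, which brings a barrier of 8.2 kcal/mol at B3LYP-D3(BJ)/def2-TZVP//B3LYP-D3(BJ)/def2-SVP in the gas phase, in electronic energy, above the separated molecules. I change the name again and write down a barrier of 9.8 kcal/mol at M06-2X/def2-TZVP//B3LYP-D3(BJ)/def2-SVP in the gas phase, in electronic energy, above the separated molecules. The last one on my list brings a barrier of 6.2 kcal/mol at PBE0-D3(BJ)/def2-TZVP//B3LYP-D3(BJ)/def2-SVP in the gas phase, in electronic energy, above the separated molecules.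

Now the two ends of the step, in the same order. I begin with a reaction energy of -41.7 kcal/mol at B3LYP-D3(BJ)/def2-SVP in the gas phase, in electronic energy, between the separate, relaxed molecules of the two sides. Next I note a reaction energy of -33.1 kcal/mol at B3LYP-D3(BJ)/def2-TZVP//B3LYP-D3(BJ)/def2-SVP in the gas phase, in electronic energy, between the separate, relaxed molecules of the two sides. Then comes a reaction energy of -41.3 kcal/mol at M06-2X/def2-TZVP//B3LYP-D3(BJ)/def2-SVP in the gas phase, in electronic energy, between the separate, relaxed molecules of the two sides. I close this round with a reaction energy of -43.9 kcal/mol at PBE0-D3(BJ)/def2-TZVP//B3LYP-D3(BJ)/def2-SVP in the gas phase, in electronic energy, between the separate, relaxed molecules of the two sides.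

That leaves my third question. I hold the geometry's own level fixed as the reference and take the others one at a time. With B3LYP-D3(BJ)/def2-SVP as the reference, B3LYP-D3(BJ)/def2-TZVP//B3LYP-D3(BJ)/def2-SVP gives a barrier, counted from the separated molecules, that is 4.0 kcal/mol higher, in electronic energy in the gas phase. I move to the next name on my list. With B3LYP-D3(BJ)/def2-SVP as the reference, M06-2X/def2-TZVP//B3LYP-D3(BJ)/def2-SVP gives a barrier, counted from the separated molecules, that is 5.6 kcal/mol higher, in electronic energy in the gas phase. One name remains. With B3LYP-D3(BJ)/def2-SVP as the reference, PBE0-D3(BJ)/def2-TZVP//B3LYP-D3(BJ)/def2-SVP gives a barrier, counted from the separated molecules, that is 2.0 kcal/mol higher, in electronic energy in the gas phase.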